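`FC(F)(F)c1ccc([N:2]=[N+:1]=[N-:4])cc1.N#C[CH:5]=[CH2:3]>>N#C[C@@H:5]1[N:2](c2ccc(C(F)(F)F)cc2)[N:1]=[N:4][CH2:3]1`

`FC(F)(F)c1ccc([N:2]=[N+:1]=[N-:4])cc1.C[CH:5]=[CH2:3]>>C[C@@H:5]1[N:2](c2ccc(C(F)(F)F)cc2)[N:1]=[N:4][CH2:3]1`

As drawn, from left to right, either reaction is a 1,3-dipolar cycloaddition of an azide to an alkene.

Both reactions use the same azide: a benzene ring with the azide chain on one carbon and a trifluoromethyl group on the carbon para to it. Along the chain the atoms run N2, N1, N4. N2 is attached to the ring, N1 sits in the middle with the formal plus charge, and N4 stands at the end with the formal minus charge. The partner each time is an alkene with the double bond C5-C3, where C3 is a methylene end and C5 carries one hydrogen and one substituent. In the cyano member this alkene is acrylonitrile; in the methyl member it is propene.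

In both reactions two bonds form: N2-C5 and N4-C3. N2-N1 drops to a single bond, and C5-C3 drops to a single bond. No bond is drawn as breaking.

The one group that changes is the substituent on C5: a cyano group in the cyano member, a methyl group in the methyl member. Through its own carbon it is bonded directly to C5, an atom that takes on a new bond.

Each product is a triazoline, a five-membered ring that runs N2, N1, N4, C3, C5 and closes back on N2. The aryl group stays on N2, and the ring atom next to it, C5, bears the changed group.

The barriers are told in electronic energy, all of them at B3LYP-D3(BJ)/def2-SVP; the zero of both barriers is the separated molecules; each structure is the one optimised in the gas phase, and the solvent model is laid on it by a single point; which barrier is the lower is said only for gaps over 1.0 kcal/mol.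

The cyano member's barrier stands at 13.3 kcal/mol and the methyl member's at 12.2 kcal/mol in the gas phase, a gap of 1.1 kcal/mol with the methyl member as the lower.

The barriers in a conductor-like polarizable continuum model of acetonitrile are 14.1 kcal/mol for the cyano member and 13.0 kcal/mol for the methyl member, a gap of 1.1 kcal/mol with the methyl member as the lower.

The change from the gas phase to the conductor-like model of acetonitrile moves the cyano member's barrier by +0.8 kcal/mol and the methyl member's by +0.8 kcal/mol; the gap, the methyl member's barrier less the cyano member's, stays at -1.1 kcal/mol: no move, to the tenth.

Taking the counted pairs of the class together, 490 pairs of 505 reactions, barriers move by 1.4 kcal/mol in the median, gaps by 0.5 kcal/mol, each taken without its sign; in eight of ten pairs the gap moves by 1.1 kcal/mol at most; the order that is called in the gas phase, in 278 pairs, stands in the conductor-like model of acetonitrile in 228, is turned round in none and is too close to call in 50; the count holds this pair too.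

Turning to a further pair of the class, the gap in the gas phase stands for the gap in the conductor-like model of acetonitrile, give or take 1.1 kcal/mol in eight cases of ten; a barrier by itself moves by 1.4 kcal/mol in the median, at least twice as far as a gap (0.5 kcal/mol); none of these numbers says how accurate the continuum model is.

For this pair the gap's move is 0.0 kcal/mol: within the 1.1 kcal/mol of eight in ten; and the order stands: the lower barrier is the methyl member's in the gas phase and in the conductor-like model of acetonitrile.

How often such an estimate holds was counted on some computed cases of the class; for further cases it may hold less often.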